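The bonds that have to be made and broken are read off the atom labels of the reaction as drawn, `COC(=O)[c:3]1[n:7][n:2][n:6](-c2cccc(OC)c2)[n:4]1>>COC(=O)[C:3]#[N+:4][N-:6]c1cccc(OC)c1.[N:7]#[N:2]`. As drawn, from left to right, this step is a loss of dinitrogen from a 2,5-disubstituted tetrazole to a nitrile imine. The reactant is a neutral five-membered ring of four nitrogen atoms and one carbon atom, linked in the order C3, N7, N2, N6, N4 and closed by the bond from N4 back to C3. C3 is the only ring carbon and bears the ester group, a methoxycarbonyl group attached through its carbonyl carbon. N6 bears the aryl group, a phenyl ring with a methoxy group meta to the point of attachment. N7, N2 and N4 carry no substituent. C3 and N6 are both bonded to N4, and they are also linked by the other route around the ring, through the adjacent pair N7 and N2. Two bonds break: C3-N7 and N6-N2. These are the two ring bonds that tie the pair N7 and N2 to the rest of the ring, and with both of them gone that pair leaves as a separate molecule. No bond forms between atoms that are unbonded in the reactant; the other two changes lie in bonds already present. N2-N7 rises to a triple bond, the bond of dinitrogen. C3-N4 rises to a triple bond as well. The tetrazole ring is gone from the organic product, which is an open chain: C3 now bears the ester group and the triple bond to N4, N4 carries a formal positive charge, and N6, still bonded to N4 and to the aryl group, carries a formal negative charge. Counted from the reactant at its lowest located minimum; in this class one molecule passes through the saddle point; all at B3LYP-D3(BJ)/def2-SVP, geometries and harmonic frequencies too, as an ideal gas at 298.15 K and 1 atm. Added here are the changes in zero-point energy and thermal enthalpy and the entropy term, which is minus the temperature times the change in entropy. 36.2 kcal/mol in electronic energy, 30.4 kcal/mol in free energy: a correction of -5.8 kcal/mol. One molecule keeps its translation and nearly all its rotation: the entropy term alone comes to -2.9 kcal/mol. Four in five of 197 counted reactions of the class show a correction from -5.0 kcal/mol to -4.1 kcal/mol, median -4.7 kcal/mol; here it lies under that range. Among these reactions a correction of -4.7 kcal/mol brought the electronic barrier to the one in free energy, within a margin of 0.6 kcal/mol, in at least four cases in five. 36.2 kcal/mol less 4.7 kcal/mol leaves 31.5 kcal/mol; computed: 30.4 kcal/mol; the gap, 1.1 kcal/mol, lies outside the margin.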